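I have two bonds to settle in `N1(CCC[C@H](c2ccc(C[N:8](CC(C)C)C)cc2)C1)C.C=C[CH2:7][Br:1]>>C=C[CH2:7][N@@+:8](C)(Cc1ccc([C@H]2CCCN(C)C2)cc1)CC(C)C.[Br-:1]`: N8-C7 forms, C7-Br1 breaks. The drawing shows a displacement of halide from an alkyl halide by a tertiary amine.

I read the structures. N8 in the substrate carries a methyl group, an isobutyl group and a benzylic methylene. C7 in the allyl bromide carries Br1 and a vinyl group. In the product N8 bears four carbons and a formal positive charge, and Br1 stands alone as bromide. The other nitrogen, in the six-membered ring, keeps its three bonds as drawn. That much I can commit to. Now the open questions. How high is the saddle point between these two sides? Which kind of energy do I quote? From which zero do I count?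

I need a number now. For the convention, gas-phase electronic energy is meant, counted from the separate molecules, where nothing else is named. The source of both energies and geometries is a neural network potential named OrbMol v2. The step has a barrier that comes to 25.6 kcal/mol above the separated molecules, in electronic energy. The barrier comes from a single starting conformer.

That is my bare electronic figure. Next I turn to free energy. I have to pin down one term here. In the treatment of low modes after Grimme, each vibration's entropy lies between that of a harmonic oscillator and that of a free rotor, the softer vibrations lying nearer the rotor, while zero-point energy and enthalpy stay harmonic. Free energy (1 atm, 298 K, low modes after Grimme) in place of electronic energy lifts the barrier from the separate molecules by 16.3 kcal/mol. I write down a barrier that comes to 41.9 kcal/mol above the separate molecules, in free energy.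

Now the zero. Two partners give me two places to count from. From the partners' complex the electronic barrier is 5.3 kcal/mol higher than from the separate molecules. I note a barrier that comes to 30.9 kcal/mol above the partners' complex, in electronic energy. For the free energy I note a barrier that comes to 34.5 kcal/mol above the two partners' complex, in free energy. The potential imitates ωB97M-V in def2-TZVPD.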